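We start with what is drawn, here for the chloro member: `Cl[C:9]([CH:3]=[CH2:7])=[CH2:2].C[C:6](C=O)=[CH2:8]>>C[C@:6]1(C=O)[CH2:2][C:9](Cl)=[CH:3][CH2:7][CH2:8]1`. The diene there is `[CH2:7]=[CH:3][C:9](=[CH2:2])Cl`; the methoxy member carries `[CH2:7]=[CH:3][C:9](=[CH2:2])OC` in its place, and both members share the dienophile `[CH2:8]=[C:6](C)C=O`. Let us walk round the atoms. C9 bears the group we vary, chloro in one member and methoxy in the other. C9 itself takes on no new bond, yet it is bonded to C2, a methylene end that does. On the dienophile, C6 carries a methyl group and the formyl group, and C8 is a bare methylene end. Two bonds form, C7-C8 and C2-C6, and the product ring has six atoms. Inside that ring C3-C9 rises to a double bond, while C7-C3, C2-C9 and C6-C8 each drop to a single bond.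

What should a change on C9 do? The forecaster reasoned that methoxy would act as a strong lone-pair donor and raise the diene's filled orbital. It thought that chlorine would be a weak mesomeric donor offset by strong inductive withdrawal. The forecaster argued that joining C2 to C6 would be a poor orbital match for both dienes, and that it would take away more of the methoxy diene's advantage. It concluded that the methoxy member would have the lower barrier, with a gap that would still be clear.

Here the level is ωB97M-V/def2-TZVP//B3LYP-D3(BJ)/def2-SVP in the gas phase, energies are told in electronic energy and a barrier is measured from the separated molecules, save where something else is named. The blind forecast that the methoxy member would have the lower barrier does not hold: the barrier in electronic energy above the separated molecules at ωB97M-V/def2-TZVP//B3LYP-D3(BJ)/def2-SVP in the gas phase for the methoxy member, 21.6 kcal/mol, is higher than that for the chloro member, 19.9 kcal/mol. As for the size of the gap, the blind forecast of 2.5 kcal/mol for the gap by which the methoxy member would lie below the other, both barriers taken in electronic energy above the separated molecules at ωB97M-V/def2-TZVP//B3LYP-D3(BJ)/def2-SVP in the gas phase, came out 4.2 kcal/mol too large. Across the pair, the barrier in electronic energy above the separated molecules at ωB97M-V/def2-TZVP//B3LYP-D3(BJ)/def2-SVP in the gas phase of the chloro member lies 1.7 kcal/mol below that of the methoxy member.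

Now we put each transition state on the board and take the bonds one at a time. By bond order is meant the Wiberg bond order in the IAO basis, at B3LYP-D3(BJ)/def2-SVP. C2 is bonded to C9, the atom with the group. We ask about C2-C6 and then about C7-C8.

How far has each come in each member? The two members are about the same in the mean share of their change in bond order that the two forming bonds have made, the share of its change in bond order that C7-C8 has made and the share of its change in bond order that C2-C6 has made, all at the transition state. Within each member we then set the two new bonds against one another: C7-C8 is further along than C2-C6 at the transition state of the chloro member, and C7-C8 is further along than C2-C6 at the transition state of the methoxy member. Placed on the path, the transition state is early in both members.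

How evenly do the two bonds change across the pair? The synchronicity at the transition state of the methoxy member, 0.60, is smaller than that at the transition state of the chloro member, 0.66.

Where does the step end once both bonds have closed? The reaction energy in electronic energy between the separate, relaxed molecules of the two sides at ωB97M-V/def2-TZVP//B3LYP-D3(BJ)/def2-SVP in the gas phase for the chloro member, -44.5 kcal/mol, is lower than that for the methoxy member, -43.4 kcal/mol.

We come back to the barrier for the close: the barrier in electronic energy above the separated molecules at B3LYP-D3(BJ)/def2-SVP in the gas phase for the chloro member, 12.5 kcal/mol, is lower than that for the methoxy member, 13.8 kcal/mol.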